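Notes to self on this cycloaddition, forecast against calculation. The forecaster saw the drawn structures, the list of bonds that change, the level and the medium. It saw no energy, no length, no bond order. The reaction as drawn is `CC(=O)[N-:3][N+:7](C)=[CH2:1].[CH:5]#[CH:8]>>CC(=O)[N:3]1[N:7](C)[CH2:1][CH:5]=[CH:8]1`. For the names, partner A is `[CH2:1]=[N+:7](C)[N-:3]C(C)=O`, which bears C1, N3 and N7, and partner B is `[CH:5]#[CH:8]`, which bears C5 and C8. Reading the drawing only: N7 bears a methyl group and a formal positive charge and is doubly bonded to the methylene carbon C1. N3 bears the formal negative charge and the acetyl group. C1-C5 forms and N3-C8 forms, so a five-membered ring closes in the product `CC(=O)N1C=CCN1C`.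

The forecaster reasoned that the six-electron array is intact and that both new bonds would be made in a single transition state with no intermediate. The forecaster expected the methylene carbon of the dipole to be open and ready to bond. The forecaster thought that the acetyl carbonyl spreads out the lone pair on N3, so that this end should be less eager to bond. The alkyne has no substituent, and the forecaster argued that any unevenness should come from the dipole alone. The carbon-carbon contact was therefore expected to be the shorter of the two at the saddle point.

On the barrier, the forecaster reasoned that the acetyl group pulls the occupied orbital of the dipole down and that the alkyne is unactivated, so the frontier gap should be moderate. Against that, the forecaster judged that both molecules are small and that bending the alkyne should cost little at such distances. On position, the forecaster argued that the step should release much energy, since two sigma bonds are bought with pi bonding only. The forecaster expected the saddle point to lie at middling distances, in the middle of the way.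

Now the calculation, geometry at the start. On the carbon side the optimised saddle point has a C1-C5 distance of 2.29 Å at the transition state. The forecast of 2.16 Å for C1-C5 is 0.13 Å shorter than the calculated value and counts as a hit. For scale, the finished ring has a C1-C5 distance of 1.51 Å at the product end of the path. On the nitrogen side the saddle point shows an N3-C8 distance of 2.29 Å at the transition state. As to that contact, the forecast of 2.32 Å for N3-C8 is 0.03 Å longer than the calculated value and counts as a hit. In the ring this bond ends as an N3-C8 distance of 1.40 Å at the product end of the path.

Next question: how high is the climb? Convention to remember: what follows is electronic energy at ωB97M-V/def2-TZVP on geometries from B3LYP-D3(BJ)/def2-SVP in the gas phase wherever nothing else is named, with each barrier counted from the separated molecules. To see what the climb is made of, I note the split into distortion and interaction. Bending the reactants costs something on each side, and the electronic distortion energy of partner A at B3LYP-D3(BJ)/def2-SVP in the gas phase, 12.0 kcal/mol, is larger than that of partner B, 6.8 kcal/mol. Set against this cost is an electronic interaction energy of -11.2 kcal/mol between the two distorted partners at the transition state at B3LYP-D3(BJ)/def2-SVP in the gas phase. The frontier orbitals are worth a line too: the gap from the HOMO of partner A to the LUMO of partner B at B3LYP-D3(BJ)/def2-SVP, 7.0 eV, is larger than the gap from the HOMO of partner B to the LUMO of partner A at B3LYP-D3(BJ)/def2-SVP, 6.2 eV. The method matters for the height: keeping the structures of the saddle point and of the minima on both sides as B3LYP-D3(BJ)/def2-SVP gave them, the barrier in electronic energy above the separated molecules in the gas phase is 7.5 kcal/mol at B3LYP-D3(BJ)/def2-SVP, 7.1 kcal/mol at B3LYP-D3(BJ)/6-31G(d), 6.4 kcal/mol at PBE0-D3(BJ)/def2-SVP, 8.7 kcal/mol at PBE0-D3(BJ)/def2-TZVP and 12.3 kcal/mol at ωB97M-V/def2-TZVP. The height: the blind forecast of 16.0 kcal/mol for the barrier in electronic energy above the separated molecules at ωB97M-V/def2-TZVP//B3LYP-D3(BJ)/def2-SVP in the gas phase lies 3.7 kcal/mol over the calculated value. The other end of the profile is a -61.7 kcal/mol reaction energy in electronic energy between the separate, relaxed molecules of the two sides at ωB97M-V/def2-TZVP//B3LYP-D3(BJ)/def2-SVP in the gas phase.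

Final question: where on the way from reactants to product does the saddle point sit? Definitions for what comes next: the bond orders are of Wiberg's kind, in the IAO basis and the charges are IAO charges, at B3LYP-D3(BJ)/def2-SVP. For the two new bonds, the bond order of C1-C5 at the transition state, 0.28, and that of N3-C8, 0.25, are about the same. The bonds that only change order show a bond order of 1.45 for C1-N7 at the transition state and a bond order of 2.63 for C5-C8. Counted as progress, on average the two forming bonds stand at 24% of their change in bond order. The computed path also comes with a synchronicity of 0.85 at the transition state, and the path runs in one stage. Regarding position, the blind forecast that the transition state would be central does not hold: the saddle point is early.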